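In `C[CH2:4][C@H:3]1C[N-:8][O:6][C:5]1=[NH2+]` the ring carbon C3 carries an ethyl group whose methylene carbon is C4. C3 is bonded within the five-membered ring to C5, which bears the exocyclic iminium nitrogen and the ring oxygen O6. O6 is joined in turn to N8, the nitrogen drawn with a negative formal charge, and one ring methylene links N8 back to C3. In the product `C[CH2:4][N:8]1C[CH:3]=[C:5](N)[O:6]1` the ethyl group stands on N8. The bond C4-N8 forms and the bond C4-C3 breaks, while C5-C3 rises to a double bond, the bond from C5 to the exocyclic nitrogen drops to a single bond and both formal charges disappear.

The forecaster pictured a displacement at C4 with N8 as the attacking centre and C3 as the leaving group. It reasoned that the anionic nitrogen should attack readily and that the pair left on C3 would spread onto the cationic carbon C5. The forecaster argued that the short bridge between N8 and C3 would force a bent attack on a primary carbon, so the barrier should exceed that of an ordinary substitution. The forecaster thought that the support for the leaving carbon would leave the old bond well stretched while the new bond would still be long. It reasoned that the breaking bond should be further along than the forming one, since delocalisation would reward cleavage.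

How far apart are the atoms at the saddle point? The optimised structure has 2.41 Å for C4-N8 and 2.34 Å for C4-C3 at the transition state. For reference, the migrating carbon begins with a C4-C3 distance of 1.55 Å at the reactant end of the path and ends with a C4-N8 distance of 1.47 Å at the product end of the path. For the forming contact, the blind forecast of 2.20 Å for C4-N8 at the transition state is 0.21 Å shorter than the calculated value. The forecast of 2.15 Å for C4-C3 is 0.19 Å shorter than the calculated value.

How far has each bond changed? Here by bond order is meant the Wiberg bond order in the IAO basis, by charge the IAO charge, at B3LYP-D3(BJ)/def2-SVP. In the calculation C4-N8 stands at 39% of its change in bond order at the transition state, and C4-C3 stands at 62% of its change in bond order. The blind forecast that C4-C3 would be further along than C4-N8 at the transition state has the numbers leaning in its favour: they put C4-C3 ahead, though not by enough on every measure for a firm call. Regarding the place between the two minima, this is a central transition state.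

What remains is the height of the climb and where the step ends. For the energies, the level is ωB97M-V/def2-TZVP//B3LYP-D3(BJ)/def2-SVP in the gas phase and the energies are given in electronic energy, unless something else is named; a barrier is counted from the minimum at the reactant end of the path. The migration has a barrier of 49.6 kcal/mol in electronic energy above the minimum at the reactant end of the path at ωB97M-V/def2-TZVP//B3LYP-D3(BJ)/def2-SVP in the gas phase. Concerning that height, the blind forecast of 40.0 kcal/mol for the barrier in electronic energy above the minimum at the reactant end of the path at ωB97M-V/def2-TZVP//B3LYP-D3(BJ)/def2-SVP in the gas phase lies 9.6 kcal/mol under the calculated value. The step closes with a -26.5 kcal/mol reaction energy in electronic energy between the minima at the two ends of the path at ωB97M-V/def2-TZVP//B3LYP-D3(BJ)/def2-SVP in the gas phase.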